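As drawn in `FC(F)(F)c1cccc(-[c:3]2[n:2][n:7][cH:9][n:11][n:5]2)c1.[CH:4]#[CH:6]>>FC(F)(F)c1cccc([C@@:3]23[N:2]=[N:7][C@@H:9]([N:11]=[N:5]2)[CH:6]=[CH:4]3)c1`, the two reacting ring carbons of the azine carry different groups: C3 bears a phenyl ring with a trifluoromethyl group meta to the bond to C3, and C9 bears a hydrogen. The step drawn here, read from left to right, is a Diels-Alder reaction of an azine with an alkyne.

The azine is a six-membered ring of two carbons and four nitrogens, in the sequence C3, N2, N7, C9, N11, N5, so C3 and C9 stand across the ring from each other and each has two nitrogen neighbours. The alkyne is the parent one, with one hydrogen on each of C4 and C6 and a triple bond between these two carbons. Two new carbon-carbon bonds join the molecules: C3-C4 forms at the aryl-bearing carbon, and C9-C6 forms at the hydrogen-bearing carbon. C4-C6 drops to a double bond. In the azine ring, C3-N2, C3-N5, N7-C9 and N11-C9 each drop to a single bond, while N2-N7 and N5-N11 each rise to a double bond. What is new in the product is a bicyclic skeleton with C3 and C9 as bridgeheads, linked by three bridges of two atoms each. C3 now has four single bonds, one of them to the aryl group, and C9 has four single bonds, one of them to its hydrogen.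

In this class two molecules meet at the saddle point; its barriers here are measured from the separated molecules, at B3LYP-D3(BJ)/def2-SVP, gas phase, on that level's own geometries and harmonic frequencies. At absolute zero the vibrations still hold energy, the zero-point energy; its change up to the saddle point corrects the electronic barrier. +1.0 kcal/mol: that is the correction of this step, whose barrier is 14.1 kcal/mol in electronic energy and 15.1 kcal/mol with zero-point energy. In the 182 steps counted for this class the median correction is +1.1 kcal/mol, four in five from +0.8 kcal/mol to +1.5 kcal/mol; this step's correction lies inside that range. For a further step of the class: its electronic barrier plus 1.1 kcal/mol, margin 0.4 kcal/mol: enough in at least four of five counted steps. Checked on this step itself: 15.2 kcal/mol from the rule, 15.1 kcal/mol from the calculation, a distance of 0.1 kcal/mol, inside the margin.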